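Start with the two molecules as drawn, `O=[C:1]1[CH2:2][CH:9]=[C:8](Cl)[C@H:4](c2ccccc2)[O:3]1` and `O=[C:1]1[CH2:2][CH:9]=[C:8](C(F)(F)F)[C@H:4](c2ccccc2)[O:3]1`. You see a six-membered ring with a carbonyl carbon C1, a ring oxygen O3 and a phenyl group on C4. C2-C1 breaks, C4-O3 breaks, and carbon dioxide leaves. What is changed? Only the group on C8: chloro in one member, trifluoromethyl in the other. C8 stands on neither breaking bond, but it is bonded to C4, the carbon that gives up O3.

What would you predict from that? The forecaster reasoned that the trifluoromethyl group would drain electron density from C8 and from C4 next to it. It expected that pull to raise the barrier. The chloro group was thought to withdraw more weakly, and its lone pairs could feed some density back into the emerging diene. The forecaster concluded that the chloro member would have the lower barrier, and it guessed a figure for the gap.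

Barriers are counted from the reactant at its lowest located minimum; unless something else is named they are given in electronic energy, in the gas phase, at ωB97M-V/def2-TZVP//B3LYP-D3(BJ)/def2-SVP. The blind forecast that the chloro member would have the lower barrier does not hold: the barrier in electronic energy above the reactant at its lowest located minimum at ωB97M-V/def2-TZVP//B3LYP-D3(BJ)/def2-SVP in the gas phase for the chloro member, 47.5 kcal/mol, is higher than that for the trifluoromethyl member, 46.3 kcal/mol. On the size of the gap, the blind forecast of 1.5 kcal/mol for the gap by which the chloro member would lie below the other, both barriers taken in electronic energy above the reactant at its lowest located minimum at ωB97M-V/def2-TZVP//B3LYP-D3(BJ)/def2-SVP in the gas phase, came out 2.7 kcal/mol too large.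

What does the change do to the barrier, then? In the calculation, the barrier in electronic energy above the reactant at its lowest located minimum at ωB97M-V/def2-TZVP//B3LYP-D3(BJ)/def2-SVP in the gas phase of the trifluoromethyl member lies 1.2 kcal/mol below that of the chloro member.

Now open each transition state and go through the bonds. Charges are IAO charges and bond orders are Wiberg bond orders in the IAO basis, at B3LYP-D3(BJ)/def2-SVP. The group on C8 stands next to C4, and the bond to ask about is C4-O3. The chloro member shows lengths of 1.78 Å for C2-C1 and 2.25 Å for C4-O3 at the transition state of the chloro member, and C4-O3 is further along than C2-C1 at the transition state of the chloro member. The trifluoromethyl member shows lengths of 1.82 Å for C2-C1 and 2.23 Å for C4-O3 at the transition state of the trifluoromethyl member, and at the transition state of the trifluoromethyl member, C4-O3 is further along than C2-C1. Across the pair, the two members are about the same in the C4-O3 distance, the charge on C2, the charge on O3 and the charge on C1, all at the transition state.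

And C2-C1? C2-C1 at the transition state of the trifluoromethyl member, 1.82 Å, is longer than that bond at the transition state of the chloro member, 1.78 Å. Where along the step does each saddle point stand? The transition state is central in both members.

What about the carbon that parts from O3? The chloro member has C4 with a charge of 0.03 e at the transition state of the chloro member, and the trifluoromethyl member has C4 with a charge of 0.05 e at the transition state of the trifluoromethyl member.

Where does the step end? The reaction energy in electronic energy between the separate, relaxed molecules of the two sides at ωB97M-V/def2-TZVP//B3LYP-D3(BJ)/def2-SVP in the gas phase for the chloro member, 0.8 kcal/mol, is lower than that for the trifluoromethyl member, 2.0 kcal/mol.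

Finally, in the calculation, the barrier in electronic energy above the reactant at its lowest located minimum at B3LYP-D3(BJ)/def2-SVP in the gas phase for the chloro member, 39.9 kcal/mol, and that for the trifluoromethyl member, 39.0 kcal/mol, are about the same.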